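Start with what the forecaster could see, and what not. It had the reactant `[H]/N=[C:8](/C)[C@@:7](C)(O)[C:3](C)=[O:6]`, the product `[H]/N=C(/C)O/C(C)=C(\C)O`, the list of bonds that change, and the method. It had no energy, no length and no charge from the calculation.

What do the drawings tell you? In the reactant C8, the imine carbon, is attached to C7, the carbon that carries the hydroxyl group and a methyl group. C7 is also attached to C3, the ketone carbon, whose oxygen is O6. In the product C8 sits on O6. So C8-O6 forms and C7-C8 breaks. C7-C3 rises to a double bond, and C3-O6 drops to a single bond. The reacting atoms C7, C3, O6 and C8 form a ring of four atoms at the transition state.

How did the forecaster get from there to its guesses? The forecaster reasoned that a shift across so small a ring would be costly. It reasoned that the trigonal migrating carbon, with its imine pi system, could take up a lone pair of the oxygen, and that this should ease the climb. The forecaster judged that the remaining cost would still leave a demanding barrier. The forecaster thought the exchange of a carbonyl pi bond for an enol and an imidate linkage would come out roughly thermoneutral, so that nothing should pull the saddle point toward either end. The forecaster pictured the migrating carbon roughly midway between its old and its new partner, with both contacts expected to be stretched to a like degree. Bond making and bond breaking were expected to be about equally advanced, and the transition state was guessed to be central.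

Now to the optimised saddle point, which has a single imaginary frequency of 441i cm-1. Where is the migrating carbon? The new contact appears as C8-O6 measuring 1.93 Å at the transition state. The forecast of 1.95 Å for C8-O6 came out 0.02 Å too long, which counts as a hit. For the old bond, the structure at the start of the path has C7-C8 measuring 1.56 Å at the reactant end of the path, and the saddle point has C7-C8 measuring 2.48 Å at the transition state. On that distance, the forecast of 2.05 Å for C7-C8 came out 0.43 Å too short.

How far along are the two bonds? A word on definitions: the charges are IAO charges and the bond orders are of Wiberg's kind, in the IAO basis, at B3LYP-D3(BJ)/def2-SVP. By that count C8-O6 stands at 27% of its change in bond order at the transition state, and C7-C8 stands at 90% of its change in bond order. So bond breaking runs ahead of bond making, against the guess that the two would be about equally advanced. On average the two forming and breaking bonds stand at 58% of their change in bond order. As to where the saddle point lies on the path, the blind forecast that the transition state would be central holds: the transition state is central.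

And how high is the climb? The convention comes before the number: energies are given in electronic energy at ωB97M-V/def2-TZVP//B3LYP-D3(BJ)/def2-SVP in the gas phase, unless something else is named, and a barrier is counted from the minimum at the reactant end of the path. With two other functionals you find a barrier of 70.8 kcal/mol in electronic energy above the minimum at the reactant end of the path at B3LYP-D3(BJ)/def2-SVP in the gas phase and a barrier of 73.8 kcal/mol in electronic energy above the minimum at the reactant end of the path at M06-2X/def2-TZVP//B3LYP-D3(BJ)/def2-SVP in the gas phase. The reference method yields a barrier of 75.5 kcal/mol in electronic energy above the minimum at the reactant end of the path at ωB97M-V/def2-TZVP//B3LYP-D3(BJ)/def2-SVP in the gas phase. The blind forecast of 41.0 kcal/mol for the barrier in electronic energy above the minimum at the reactant end of the path at ωB97M-V/def2-TZVP//B3LYP-D3(BJ)/def2-SVP in the gas phase came out 34.5 kcal/mol too low.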